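What does somebody think who has only the drawing `C[C:8][Cl:7].C[SiH:9](C)c1cccc(Cl)c1>>C[C@@H:8]([Cl:7])[Si:9](C)(C)c1cccc(Cl)c1` to go on? The forecaster thought of C8 as a carbene carbon, with a lone pair and an empty orbital. The step drawn here, read from left to right, is an insertion of a singlet carbene into the Si-H bond of a hydrosilane. Partner A is `C[C:8][Cl:7]`, which bears Cl7 and C8, and partner B is `C[SiH:9](C)c1cccc(Cl)c1`, which bears H9 and Si9. In the drawing, C8 bears a methyl group and Cl7, while Si9 bears two methyl groups, a chlorophenyl ring and H9. Three bonds are at stake: C8-Si9 forms, C8-H9 forms and Si9-H9 breaks.

What should happen among those atoms? The forecaster reasoned that Cl7 would feed lone-pair density into the empty orbital and tame the carbene. It argued that H9 would be hydridic and that the empty orbital of C8 would reach for it. The lone pair of C8 was thought to swing in on Si9 once H9 slid over. From this picture, the saddle point should show a C8-H9 distance already short and a C8-Si9 distance still long. The forecaster argued that two strong bonds would be gained at the price of one weaker bond. That exchange should place the transition state early, and it should ease the climb above the separated molecules.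

What has to be established before any of this can be weighed? A saddle point comes first, and the calculation supplies one with a single imaginary frequency of 78i cm-1. What moves in that mode? Of the stretching of the three forming and breaking bonds in the imaginary mode, C8-Si9 makes up 56%. The second forming bond is next: of the stretching of the three forming and breaking bonds in the imaginary mode, C8-H9 makes up 44%. The remaining bond has its entry too: of the stretching of the three forming and breaking bonds in the imaginary mode, Si9-H9 makes up 0%.

Then the distances, one bond at a time. For the bond that breaks, the path opens with Si9-H9 measuring 1.49 Å at the reactant end of the path, and next comes Si9-H9 measuring 1.51 Å at the transition state. How long is the contact between C8 and Si9 at that point? The yardstick is C8-Si9 measuring 1.91 Å at the product end of the path, and the optimised structure has C8-Si9 measuring 2.76 Å at the transition state. The forecast of 2.65 Å for C8-Si9 came out 0.11 Å too short, which counts as a hit. And the contact between C8 and H9? Here the comparison is C8-H9 measuring 1.10 Å at the product end of the path, set beside C8-H9 measuring 2.12 Å at the transition state. The forecast of 1.55 Å for C8-H9 came out 0.57 Å too short.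

Now the energy, and a convention has to be fixed before any figure means anything. What follows is electronic energy at ωB97X-D/def2-SVP on geometries from B3LYP-D3(BJ)/def2-SVP in the gas phase wherever nothing else is named, with each barrier counted from the separated molecules. What does the whole step release? The calculation arrives at a reaction energy in electronic energy between the separate, relaxed molecules of the two sides at ωB97X-D/def2-SVP//B3LYP-D3(BJ)/def2-SVP in the gas phase that comes to -97.5 kcal/mol. What does it cost to bring the two molecules into the shape of the saddle point? The electronic distortion energy of partner B at B3LYP-D3(BJ)/def2-SVP in the gas phase, 1.5 kcal/mol, is larger than that of partner A, 0.3 kcal/mol. Against that cost stands an electronic interaction energy of -8.2 kcal/mol between the two distorted partners at the transition state at B3LYP-D3(BJ)/def2-SVP in the gas phase. Which pair of frontier orbitals lies closer? The gap from the HOMO of partner B to the LUMO of partner A at B3LYP-D3(BJ)/def2-SVP, 4.2 eV, is smaller than the gap from the HOMO of partner A to the LUMO of partner B at B3LYP-D3(BJ)/def2-SVP, 5.3 eV.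

How high, then, is the saddle point? There are two starting points to ask about. From the bound pair, the answer is a barrier in electronic energy above the complex of the two partners at ωB97X-D/def2-SVP//B3LYP-D3(BJ)/def2-SVP in the gas phase that comes to 3.1 kcal/mol. The other answer is a barrier in electronic energy above the separated molecules at ωB97X-D/def2-SVP//B3LYP-D3(BJ)/def2-SVP in the gas phase that comes to -4.7 kcal/mol. The blind forecast of 5.0 kcal/mol for the barrier in electronic energy above the separated molecules at ωB97X-D/def2-SVP//B3LYP-D3(BJ)/def2-SVP in the gas phase came out 9.7 kcal/mol too high. The minus sign means that the saddle point lies below the separated molecules, which first bind to a complex 7.8 kcal/mol below them. Keep basis-set superposition in mind: with a double-zeta basis, partners that sit close use each other's basis functions, so the complex and the saddle point both come out a few kcal/mol too low relative to the separated molecules.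

One question remains: how far have the bonds come at this point on the path? Bond orders are Wiberg bond orders in the IAO basis and charges are IAO charges, at B3LYP-D3(BJ)/def2-SVP. The bond order of C8-Si9 at the transition state, 0.13, and that of C8-H9, 0.10, are about the same. Opposite them stands a bond order of 0.81 for Si9-H9 at the transition state, and the link to chlorine carries a bond order of 1.26 for C8-Cl7. Those values need a scale, and the two ends of the path supply it. The three forming and breaking bonds have made 12% of their change in bond order on average, and the step shows a synchronicity of 0.94 at the transition state. The blind forecast that the transition state would be early holds: this is an early transition state.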